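Reaction to read through: `CC(=O)c1ccc([C:1]#[N+:2][S-:8])cc1.C[C:5]#[C:3]Br>>CC(=O)c1ccc(-[c:1]2[n:2][s:8][c:5](C)[c:3]2Br)cc1`. The step drawn here, read from left to right, is a 1,3-dipolar cycloaddition of a nitrile sulfide to an alkyne.

Two bonds have to be made, C1-C3 and S8-C5, and no bond on the drawing breaks outright. C1-N2 and C3-C5 are triple bonds on the left of the arrow and ring bonds on the right. Now the molecules, one at a time. The first reactant is a benzene ring with two substituents para to each other. One is an acetyl group. The other is the nitrile sulfide unit: C1 is bonded directly to the benzene ring and triply bonded to N2, N2 carries a formal plus charge, and S8, bonded to N2, is the terminal atom with a formal minus charge. The second reactant is bromopropyne, a small alkyne: C5 carries a methyl group and C3 carries the bromine. The drawing pairs the ends in one specific way: the bromine-bearing C3 bonds to C1, and the methyl-bearing C5 bonds to S8. The product is a single neutral molecule, an isothiazole, which is a five-membered ring of three carbons, one nitrogen and one sulfur. The formal charges of N2 and S8 are gone on this side. C1 carries the acetylphenyl group here, and none of the three ring carbons carries a hydrogen.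

A reaction energy is the difference between the separate, relaxed molecules of the two sides; the energies are electronic, in the gas phase; the geometries come from B3LYP-D3(BJ)/def2-SVP and stay the same at both levels. This step's reaction energy is -81.8 kcal/mol at M06-2X/def2-TZVP and -89.8 kcal/mol at ωB97M-V/def2-TZVP, a shift of -8.0 kcal/mol. For this class (396 counted steps), the shift has its median at -6.8 kcal/mol; -7.8 kcal/mol to -5.9 kcal/mol holds eight of ten; this step, one of those counted, lies under that span. On a further step of the class, take 6.8 kcal/mol off the value at M06-2X/def2-TZVP, and the result estimates its reaction energy at ωB97M-V/def2-TZVP, with a margin of 1.0 kcal/mol (how far the span above reaches from its median); it is the shift's spread that the margin measures: how near either level comes to the true value is another matter. On this step: -81.8 kcal/mol less 6.8 kcal/mol gives -88.6 kcal/mol, where ωB97M-V/def2-TZVP gives -89.8 kcal/mol; the difference, 1.2 kcal/mol, is outside the margin.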